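`C[C:1]#[N+:9][CH-:6][C:8](Oc1ccccc1)=[CH2:5]>>C[C:1]1=[N:9][CH:6]=[C:8](Oc2ccccc2)[CH2:5]1`

`C[C:1]#[N+:9][CH-:6][C:8](Cc1ccccc1)=[CH2:5]>>C[C:1]1=[N:9][CH:6]=[C:8](Cc2ccccc2)[CH2:5]1`

Taken from left to right as drawn, the one reaction is a 1,5-electrocyclisation of a C-vinyl nitrile ylide and so is the other.

The two structures differ in one place: the group on C8, which is phenoxy in the phenoxy member and benzyl in the benzyl member. In the phenoxy member an oxygen joins the phenyl ring to C8; in the benzyl member a methylene carbon does. On the left-hand side of each reaction stands an open chain: a methyl group on C1, then C1, N9, C6, C8 and the terminal methylene carbon C5 in a row. N9 carries a positive formal charge and C6 a negative one; C1-N9 is a triple bond and C8-C5 a double bond. The right-hand side of each reaction is a five-membered ring with one nitrogen and no formal charges. The new bond is C1-C5, which closes that ring; no bond breaks as drawn. C1-N9 is a double bond on the right-hand side, C8-C5 drops to a single bond, and C6-C8 rises to a double bond. The changed group stands on C8 on both sides, an atom whose bonds change, next to C6 and C5.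

Neither kind of energy has structures of its own: structures and harmonic frequencies are those of B3LYP-D3(BJ)/def2-SVP; lower means more negative or less positive, and a lower member is named only where the two differ by more than 1.0 kcal/mol; what is compared throughout is the reaction energy at B3LYP-D3(BJ)/def2-SVP in the gas phase; a reaction energy is, for both members, the difference between the reactant and the product, each at its lowest located minimum, left-hand side subtracted from right-hand side; the conditions behind a free energy are an ideal gas at 1 atm for each molecule, and 298.15 K. Taken in electronic energy, the reaction energy is -38.9 kcal/mol in the phenoxy member's case and -41.0 kcal/mol in the benzyl member's, so that the benzyl member lies 2.1 kcal/mol lower. The phenoxy member's reaction energy in free energy amounts to -34.8 kcal/mol, the benzyl member's to -37.9 kcal/mol, so that the benzyl member lies 3.1 kcal/mol lower. The difference, the benzyl member's reaction energy less the phenoxy member's, is itself a reaction energy: that of a formal exchange, the benzyl member's reaction run forwards and the phenoxy member's run backwards. From electronic energy to free energy, +4.1 kcal/mol is the shift of the phenoxy member's reaction energy and +3.1 kcal/mol that of the benzyl member's: the difference goes from -2.1 kcal/mol to -3.1 kcal/mol, a change of 1.0 kcal/mol. The count for this class covers 112 pairs built from 98 reactions: the median shift of a reaction energy is 3.9 kcal/mol in size, the median change of a difference 0.6 kcal/mol; eight in ten differences change by 1.1 kcal/mol or less; ranking is possible in electronic energy for 81 pairs: in free energy the ranking comes out the same in 78, opposite in none, too close to call in 3; this pair is part of that count. For one more pair from the class, carry the difference in electronic energy over unchanged; eight times out of ten the difference in free energy lies within 1.1 kcal/mol of that; of the 81 ranked pairs the ranking survives in 78; for a single reaction energy the median shift is 3.9 kcal/mol, two times the difference's 0.6 kcal/mol or more; the 1.1 kcal/mol reflects how the differences scatter, not how accurate the harmonic treatment is. This pair: a change of 1.0 kcal/mol in the difference, within the 1.1 kcal/mol that covers eight pairs in ten; and the benzyl member keeps the lower reaction energy from electronic energy to free energy.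

How often such an estimate holds was counted on some computed cases of the class; for further cases it may hold less often.

B3LYP-D3(BJ)/def2-SVP puts the electronic reaction energies too high: on the same geometries ωB97M-V/def2-TZVP gives -47.1 kcal/mol for the phenoxy member and -50.3 kcal/mol for the benzyl member.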